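How high is the barrier for `O=[C:2]1[CH:8]=[C:9](Cl)[C@H:5]1Oc1ccccc1>>O=[C:2]=[CH:8]/[C:9](Cl)=[CH:5]\Oc1ccccc1`, and how much does that figure depend on the level of theory?

Start with the bonds. C2-C5 breaks, and that opens the four-membered ring drawn on the left, whose other atoms are C8 and C9. C2-C8 rises to a double bond, so C2 ends up doubly bonded to both its oxygen and C8. C9-C5 rises to a double bond as well, and C8-C9 drops to a single bond. The chlorine stays on C9 and the phenoxy group stays on C5. The step drawn here, read from left to right, is an electrocyclic ring opening of a cyclobutenone to a vinylketene.

To put an energy on this step, we need the saddle point and the minima on both sides. All three were optimised at B3LYP-D3(BJ)/def2-SVP in the gas phase. Every other level you meet below is a single-point energy on those same structures, with nothing reoptimised. So there are several things to ask. How high is the saddle point at the level that found it? What does each of the other levels give for it? How far, and in which direction, does each result stand from the first one? And what does the step from reactant to product come to?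

For the energies, barriers are counted from the reactant at its lowest located minimum; unless something else is named they are given in electronic energy, in the gas phase, at B3LYP-D3(BJ)/def2-SVP. Opening the ring costs a 30.4 kcal/mol barrier in electronic energy above the reactant at its lowest located minimum at B3LYP-D3(BJ)/def2-SVP in the gas phase. Now take the other levels one functional after another. The first single point gives a 31.5 kcal/mol barrier in electronic energy above the reactant at its lowest located minimum at B3LYP/6-31G(d)//B3LYP-D3(BJ)/def2-SVP in the gas phase. Its neighbour in the series gives a 30.8 kcal/mol barrier in electronic energy above the reactant at its lowest located minimum at B3LYP-D3(BJ)/6-31G(d)//B3LYP-D3(BJ)/def2-SVP in the gas phase. Next comes a 33.1 kcal/mol barrier in electronic energy above the reactant at its lowest located minimum at M06-2X/6-311+G(d,p)//B3LYP-D3(BJ)/def2-SVP in the gas phase. After that the calculation yields a 32.3 kcal/mol barrier in electronic energy above the reactant at its lowest located minimum at PBE0-D3(BJ)/def2-TZVP//B3LYP-D3(BJ)/def2-SVP in the gas phase. The series closes with a 34.0 kcal/mol barrier in electronic energy above the reactant at its lowest located minimum at ωB97M-V/def2-TZVP//B3LYP-D3(BJ)/def2-SVP in the gas phase.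

Now the other end of the step, taken in the same order. The starting figure is a -5.5 kcal/mol reaction energy in electronic energy between the separate, relaxed molecules of the two sides at B3LYP-D3(BJ)/def2-SVP in the gas phase. The next two single points give a -3.7 kcal/mol reaction energy in electronic energy between the separate, relaxed molecules of the two sides at B3LYP/6-31G(d)//B3LYP-D3(BJ)/def2-SVP in the gas phase and a -3.3 kcal/mol reaction energy in electronic energy between the separate, relaxed molecules of the two sides at B3LYP-D3(BJ)/6-31G(d)//B3LYP-D3(BJ)/def2-SVP in the gas phase. Then comes a -4.1 kcal/mol reaction energy in electronic energy between the separate, relaxed molecules of the two sides at M06-2X/6-311+G(d,p)//B3LYP-D3(BJ)/def2-SVP in the gas phase. The remaining two are a -1.9 kcal/mol reaction energy in electronic energy between the separate, relaxed molecules of the two sides at PBE0-D3(BJ)/def2-TZVP//B3LYP-D3(BJ)/def2-SVP in the gas phase and a -2.4 kcal/mol reaction energy in electronic energy between the separate, relaxed molecules of the two sides at ωB97M-V/def2-TZVP//B3LYP-D3(BJ)/def2-SVP in the gas phase.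

Back to the saddle point, to measure each level against the level of the geometry. Taking the series from its start, set against B3LYP-D3(BJ)/def2-SVP, B3LYP/6-31G(d)//B3LYP-D3(BJ)/def2-SVP raises the barrier, counted from the reactant at its lowest located minimum, by 1.1 kcal/mol, both in electronic energy in the gas phase. For the neighbouring entry, set against B3LYP-D3(BJ)/def2-SVP, B3LYP-D3(BJ)/6-31G(d)//B3LYP-D3(BJ)/def2-SVP moves the barrier, counted from the reactant at its lowest located minimum, by 0.4 kcal/mol, which counts as about the same, both in electronic energy in the gas phase. Moving to the next name, set against B3LYP-D3(BJ)/def2-SVP, M06-2X/6-311+G(d,p)//B3LYP-D3(BJ)/def2-SVP raises the barrier, counted from the reactant at its lowest located minimum, by 2.7 kcal/mol, both in electronic energy in the gas phase. One entry on, set against B3LYP-D3(BJ)/def2-SVP, PBE0-D3(BJ)/def2-TZVP//B3LYP-D3(BJ)/def2-SVP raises the barrier, counted from the reactant at its lowest located minimum, by 1.9 kcal/mol, both in electronic energy in the gas phase. And for the end of the series, set against B3LYP-D3(BJ)/def2-SVP, ωB97M-V/def2-TZVP//B3LYP-D3(BJ)/def2-SVP raises the barrier, counted from the reactant at its lowest located minimum, by 3.6 kcal/mol, both in electronic energy in the gas phase.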